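`CO[C:7](=[CH2:5])[O:2][CH2:8]/[CH:4]=[CH:1]/C(C)(C)C`

Six atoms carry all the change in this step: C5, C7, O2, C8, C4 and C1. In the starting material `CO[C:7](=[CH2:5])[O:2][CH2:8]/[CH:4]=[CH:1]/C(C)(C)C` they lie in one open chain. C5 is a methylene end, doubly bonded to C7. C7 holds a methoxy group and O2. O2 is joined to the methylene C8, then comes the double bond between C4 and C1, and C1 bears the tert-butyl group. In the product `CO[C:7]([CH2:5][C@H:1](C(C)(C)C)[CH:4]=[CH2:8])=[O:2]` the chain is cut at one place and tied at another.

Reading the two drawings against each other gives the list of changes. C5-C1 forms, and O2-C8 breaks. C7-O2 rises to a double bond, giving the carbonyl of a methyl ester, and C5-C7 drops to a single bond. C8-C4 rises to a double bond, giving a vinyl end, and C4-C1 drops to a single bond. C1 becomes a stereocentre. At the saddle point the reacting atoms form a ring of six atoms, and the calculation finds it as a chair.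

How high is the climb to that chair? And what does a chemist have to know before quoting one number for it? A convention comes before any value: barriers are counted from the reactant at its lowest located minimum; unless something else is named they are given in electronic energy, in the gas phase, at ωB97M-V/def2-TZVP//B3LYP-D3(BJ)/def2-SVP. On those terms the step shows a barrier of 25.9 kcal/mol in electronic energy above the reactant at its lowest located minimum at ωB97M-V/def2-TZVP//B3LYP-D3(BJ)/def2-SVP in the gas phase.

From where is that counted? The reactant is a flexible chain, and the minimum that the path itself runs back to is a starting point of its own. Counted from there, the same saddle point shows a barrier of 22.6 kcal/mol in electronic energy above the minimum at the reactant end of the path at ωB97M-V/def2-TZVP//B3LYP-D3(BJ)/def2-SVP in the gas phase.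

What do other levels make of the same geometries? Side by side, the barrier in electronic energy above the reactant at its lowest located minimum in the gas phase, always with the saddle point and the minima on both sides as optimised at B3LYP-D3(BJ)/def2-SVP, comes to 20.8 kcal/mol at B3LYP-D3(BJ)/def2-SVP, 23.7 kcal/mol at PBE0-D3(BJ)/def2-SVP, 22.6 kcal/mol at PBE0-D3(BJ)/def2-TZVP, 25.9 kcal/mol at ωB97X-D/def2-TZVP and 25.9 kcal/mol at ωB97M-V/def2-TZVP. Each can also be set against the level that supplied the geometry. For one, going from B3LYP-D3(BJ)/def2-SVP to PBE0-D3(BJ)/def2-SVP//B3LYP-D3(BJ)/def2-SVP, in electronic energy in the gas phase, raises the barrier, counted from the reactant at its lowest located minimum, by 2.9 kcal/mol. Next, going from B3LYP-D3(BJ)/def2-SVP to PBE0-D3(BJ)/def2-TZVP//B3LYP-D3(BJ)/def2-SVP, in electronic energy in the gas phase, raises the barrier, counted from the reactant at its lowest located minimum, by 1.8 kcal/mol. Finally, going from B3LYP-D3(BJ)/def2-SVP to ωB97X-D/def2-TZVP//B3LYP-D3(BJ)/def2-SVP, in electronic energy in the gas phase, raises the barrier, counted from the reactant at its lowest located minimum, by 5.1 kcal/mol.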